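Student: How would somebody who sees only the drawn structures size up this fragmentation, and how does that stand beside the computed path?

Tutor: On seeing the structures, the forecaster thought of a fragmentation in which several bonds change within a single transition state. Let me put the molecule before you, so that you can follow. The reactant is `O=[C:3]1[NH:5][CH2:1][C@H:6]2C[N:8]12`, a three-membered ring holding a nitrogen fused to a five-membered ring that carries the carbonyl group. The product is the open chain `[H]/[N:5]=[CH:1]/[CH2:6]C[N:8]=[C:3]=O`. Reading the two drawings against each other, C6-N8 breaks, C3-N5 breaks, C1-H1 breaks, and C6-H1 forms. The hydrogen H1 thus moves from C1 to the neighbouring carbon C6.

Now the reasoning. The forecaster reasoned that opening the small ring and making two new pi systems would push the reaction along. Against this, the forecaster thought that cleaving three bonds in one transition state should be costly. It reasoned that a hydrogen passing between two adjacent carbons would be an uncomfortable arrangement, so the barrier was expected to lie above those of ordinary pericyclic reactions. It should still stay, in the forecaster's view, under the cost of breaking the bonds one by one by homolysis.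

For the hydrogen, the forecaster pictured a bridging arrangement. H1 would sit roughly midway between the two carbons, and it was expected to remain somewhat closer to C1, its origin. On the place of the transition state, the forecaster argued that the bonds between heavy atoms should be broken to a good extent before the new pi systems could pay anything back. The hydrogen would meanwhile be only part of the way across. From these two considerations the forecaster concluded that the transition state should be central.

We turn to the computed path and begin with geometry, at the hydrogen. H1 starts from a C1-H1 distance of 1.10 Å at the reactant end of the path. The optimised saddle point has a C1-H1 distance of 1.27 Å at the transition state. The forecast of 1.35 Å for C1-H1 is 0.08 Å longer than the calculated value and counts as a hit. On the receiving side, the same structure shows a C6-H1 distance of 1.49 Å. As to that contact, the forecast of 1.45 Å for C6-H1 is 0.04 Å shorter than the calculated value and counts as a hit.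

The heavy atoms come next. In the ring bonds, C3-N5 at the transition state, 1.53 Å, is shorter than C6-N8, 2.27 Å. To say how far each bond has come we need a measure: the bond orders are of Wiberg's kind, in the IAO basis and the charges are IAO charges, at B3LYP-D3(BJ)/def2-SVP. By that measure, C6-N8 stands at 74% of its change in bond order at the transition state, whereas C3-N5 stands at 28% of its change in bond order. For the two bonds to hydrogen, C1-H1 stands at 43% of its change in bond order and C6-H1 stands at 35% of its change in bond order. Over the whole set, on average the four forming and breaking bonds stand at 45% of their change in bond order. Where the saddle point lies on the path is the question these figures lead to: the blind forecast that the transition state would be central holds: the transition state is central.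

What remains is the height of the climb. A convention is needed here: energies are given in electronic energy at ωB97M-V/def2-TZVP//B3LYP-D3(BJ)/def2-SVP in the gas phase, unless something else is named, and a barrier is counted from the minimum at the reactant end of the path. The calculation finds a barrier in electronic energy above the minimum at the reactant end of the path at ωB97M-V/def2-TZVP//B3LYP-D3(BJ)/def2-SVP in the gas phase that comes to 62.7 kcal/mol. The blind forecast of 48.0 kcal/mol for the barrier in electronic energy above the minimum at the reactant end of the path at ωB97M-V/def2-TZVP//B3LYP-D3(BJ)/def2-SVP in the gas phase lies 14.7 kcal/mol under the calculated value.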